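On seeing `COC(=O)[C@:5]12[C@@H](C=O)[C@@H](C)[C@H:9]([CH:2]=[N:4]1)[N:6]=[N:8]2>>COC(=O)[C:5]1=[N:4][CH:2]=[CH:9][C@H](C)[C@@H]1C=O.[N:6]#[N:8]`, the forecaster thought of dinitrogen as an exceptionally stable fragment to lose. The step drawn here, read from left to right, is a retro-Diels-Alder loss of dinitrogen from the bicyclic adduct of an azine and an alkene. The drawing can be read atom by atom. C5 carries the ester group and is bonded to N4 and N8, while C9 carries a hydrogen and is bonded to C2 and N6. The nitrogen atoms N6 and N8 form the azo bridge between C5 and C9, and C2 and N4 share the double bond of the imine. On the product side C5-N8 and N6-C9 are broken. C5-N4 and C9-C2 rise to double bonds, C2-N4 drops to a single bond, and N8-N6 stands as the triple bond of the departing molecule. What remains is a six-membered ring with one nitrogen atom in it.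

The forecaster reasoned that this ring would gain a conjugated imine-alkene system. Both gains should make the step strongly exergonic. The forecaster concluded that the transition state should then sit on the reactant side and be early. The height of the barrier would be a matter of balance. The forecaster argued that the stability of dinitrogen should help, but that breaking two strong carbon-nitrogen sigma bonds should still cost something. The forecaster inferred a figure for the barrier in free energy from that balance.

The forecaster judged that the two bridge bonds would differ. The forecaster reasoned that the ester group and N4 should stabilise partial radical or cationic character at C5 during bond lengthening. To the forecaster C9 was only a secondary carbon with a hydrogen on it. The forecaster expected C5-N8 to stretch further than N6-C9 at the transition state. The forecaster guessed a separate length for each.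

The calculation can now be set against this reasoning, one item at a time, and what the step costs comes first. As a convention, unless something else is named, barriers are counted from the reactant at its lowest located minimum and given in free energy (low modes after Grimme, 1 M), in the gas phase, at B3LYP-D3(BJ)/def2-TZVP//B3LYP-D3(BJ)/def2-SVP. The climb to the saddle point comes out as a barrier of 3.6 kcal/mol in free energy (low modes after Grimme, 1 M) above the reactant at its lowest located minimum at B3LYP-D3(BJ)/def2-TZVP//B3LYP-D3(BJ)/def2-SVP in the gas phase. The blind forecast of 22.0 kcal/mol for the barrier in free energy (low modes after Grimme, 1 M) above the reactant at its lowest located minimum at B3LYP-D3(BJ)/def2-TZVP//B3LYP-D3(BJ)/def2-SVP in the gas phase was 18.4 kcal/mol too high. Across the whole step the calculation has a reaction energy that comes to -52.7 kcal/mol in free energy (low modes after Grimme, 1 M) between the separate, relaxed molecules of the two sides at B3LYP-D3(BJ)/def2-TZVP//B3LYP-D3(BJ)/def2-SVP in the gas phase.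

The optimised saddle point has a single imaginary frequency of 473i cm-1. Along the path the bonds change in one stage. At C5 the two structures have C5-N8 measuring 1.52 Å at the reactant end of the path and C5-N8 measuring 1.90 Å at the transition state. The forecast of 2.25 Å for C5-N8 was 0.35 Å too long. At C9 the corresponding pair is N6-C9 measuring 1.50 Å at the reactant end of the path and N6-C9 measuring 1.74 Å at the transition state. The forecast of 2.05 Å for N6-C9 was 0.31 Å too long. N6-C9 at the transition state, 1.74 Å, is shorter than C5-N8, 1.90 Å.

Bond orders take up the look of the transition state. Here by bond order is meant the Wiberg bond order in the IAO basis, by charge the IAO charge, at B3LYP-D3(BJ)/def2-SVP. The saddle point has a C5-N8 bond order of 0.52 at the transition state and an N6-C9 bond order of 0.64. Within the ring the same structure has a C5-N4 bond order of 1.27, a C9-C2 bond order of 1.19 and a C2-N4 bond order of 1.61. The azo unit stands at an N8-N6 bond order of 2.32. In the mode that crosses the saddle point, of the stretching of the two breaking bonds in the imaginary mode, C5-N8 makes up 51%. As a share of the whole change, C5-N8 has made 43% of its change in bond order at the transition state, and N6-C9 has made 32% of its change in bond order. The two breaking bonds have made 38% of their change in bond order on average. The blind forecast that the transition state would be early holds: the saddle point is early.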